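`Br[C:8]#[N+:4][O-:9].C[C:5](c1ncco1)=[O:1]`

A single group separates the two reactions. On C8 of the three-atom partner the bromo member carries a bromine atom, `[O-][N+]#CBr`, and the hydrogen member carries a hydrogen atom, `C#[N+][O-]`. Both partners meet the same ketone, `CC(=O)c1ncco1`. The bromo member is drawn as `Br[C:8]#[N+:4][O-:9].C[C:5](c1ncco1)=[O:1]>>C[C@@:5]1(c2ncco2)[O:9][N:4]=[C:8](Br)[O:1]1`, and the hydrogen member has the same reacting atoms. Two bonds form: C8-O1 joins the carbon bearing the varied group to the carbonyl oxygen, and O9-C5 joins the terminal oxygen of the partner to the carbonyl carbon. O1-C5 drops to a single bond, N4-C8 drops from a triple to a double bond, and a five-membered ring closes through O9, N4, C8, O1 and C5. The varied group stands directly on an atom that gains a bond, and O9 lies two bonds away from C8.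

What does the exchange at C8 do to the barrier? What does it do at the transition state, at C8-O1 and at O9-C5? And where does each reaction end?

Barriers are counted from the separated molecules; unless something else is named they are given in electronic energy, in the gas phase, at ωB97M-V/def2-TZVP//B3LYP-D3(BJ)/def2-SVP. With the two structures side by side, from the hydrogen member to the bromo member the barrier in electronic energy above the separated molecules at ωB97M-V/def2-TZVP//B3LYP-D3(BJ)/def2-SVP in the gas phase goes down by 4.1 kcal/mol, from 15.8 kcal/mol to 11.7 kcal/mol.

Now the transition states, where the reacting atoms of each member form a ring of five atoms. By bond order is meant the Wiberg bond order in the IAO basis, at B3LYP-D3(BJ)/def2-SVP. As for the place of these saddle points on the path, the transition state is early in both members. The bond to ask about next is C8-O1, at the atom that carries the varied group, and then O9-C5, at the other end of the three-atom unit. Has either bond made a different share of its change in the two members? The two members are about the same in the mean share of their change in bond order that the two forming bonds have made, the share of its change in bond order that C8-O1 has made and the share of its change in bond order that O9-C5 has made, all at the transition state.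

How evenly do the two new bonds develop in each member? In the calculation, the synchronicity at the transition state of the hydrogen member, 0.84, is smaller than that at the transition state of the bromo member, 0.90.

Each reaction ends at its own ring, `C[C@@]1(c2ncco2)ON=C(Br)O1` for the bromo member and `C[C@@]1(c2ncco2)OC=NO1` for the hydrogen member. For these two endpoints, the reaction energy in electronic energy between the separate, relaxed molecules of the two sides at ωB97M-V/def2-TZVP//B3LYP-D3(BJ)/def2-SVP in the gas phase for the hydrogen member, -35.8 kcal/mol, is higher than that for the bromo member, -41.5 kcal/mol.

The barriers can also be read at the level of the geometries: the barrier in electronic energy above the separated molecules at B3LYP-D3(BJ)/def2-SVP in the gas phase for the hydrogen member, 12.6 kcal/mol, is higher than that for the bromo member, 8.9 kcal/mol.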